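`C=[C:9](C)[CH:7](C)[C:5](N)=[O:6]`

Four atoms, C9, C7, C5 and O6, make up the ring of the reacting atoms at the saddle point of `C=[C:9](C)[CH:7](C)[C:5](N)=[O:6]>>C=[C:9](C)[O:6]/[C:5](N)=[CH:7]\C`. What do the structures themselves require? In the reactant, C9 carries a methylene end and a methyl group and is joined to C7. C7 carries a methyl group and is joined to C5, and C5 carries an amino group and a double bond to O6. In the product, O6 stands on C9, and C7 has lost its link to C9. So the C9-O6 bond forms and the C7-C9 bond breaks. C7-C5 rises to a double bond, and C5-O6 drops to a single bond.

A careful reader asks three things of such a step. Where do its geometries come from? How high is the saddle point? And how much does that figure depend on the level of theory?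

The geometries come first: the saddle point and the minima on both sides were optimised at B3LYP-D3(BJ)/def2-SVP, and every other level here is a single point on those geometries. A figure also needs its convention: barriers are counted from the minimum at the reactant end of the path; unless something else is named they are given in electronic energy, in the gas phase, at B3LYP-D3(BJ)/def2-SVP.

What does leaving the geometry's own level do to the barrier? The level that keeps the basis set comes first. Going from B3LYP-D3(BJ)/def2-SVP to B3LYP/def2-SVP//B3LYP-D3(BJ)/def2-SVP, in electronic energy in the gas phase, moves the barrier, counted from the minimum at the reactant end of the path, by 0.5 kcal/mol, which counts as about the same. The remaining level carries a different name in both of its parts. Going from B3LYP-D3(BJ)/def2-SVP to ωB97M-V/def2-TZVP//B3LYP-D3(BJ)/def2-SVP, in electronic energy in the gas phase, moves the barrier, counted from the minimum at the reactant end of the path, by 0.9 kcal/mol, which counts as about the same.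

Shifts alone leave the height itself open. How high is the saddle point, then? The calculation gives a barrier of 83.3 kcal/mol in electronic energy above the minimum at the reactant end of the path at B3LYP-D3(BJ)/def2-SVP in the gas phase. Next comes a barrier of 82.7 kcal/mol in electronic energy above the minimum at the reactant end of the path at B3LYP/def2-SVP//B3LYP-D3(BJ)/def2-SVP in the gas phase. The third figure is a barrier of 84.1 kcal/mol in electronic energy above the minimum at the reactant end of the path at ωB97M-V/def2-TZVP//B3LYP-D3(BJ)/def2-SVP in the gas phase.

The two ends of the path remain: how far apart do their minima lie at each level? The step carries a 31.0 kcal/mol reaction energy in electronic energy between the minima at the two ends of the path at B3LYP-D3(BJ)/def2-SVP in the gas phase. Beside it stands a 30.2 kcal/mol reaction energy in electronic energy between the minima at the two ends of the path at B3LYP/def2-SVP//B3LYP-D3(BJ)/def2-SVP in the gas phase. The remaining figure is a 31.7 kcal/mol reaction energy in electronic energy between the minima at the two ends of the path at ωB97M-V/def2-TZVP//B3LYP-D3(BJ)/def2-SVP in the gas phase.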